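Which bonds have to be made and broken in `[BH3-:4][NH3+:1].C/[N:7]=[CH:3]/c1cccc(OC(F)(F)F)c1>>[BH2:4][NH2:1].C[NH:7][CH2:3]c1cccc(OC(F)(F)F)c1`, and how high is the barrier of that step?

The step drawn here, read from left to right, is a transfer of two hydrogens from an amine borane to an imine.

Two bonds form, H1-N7 and H4-C3, and two break, H1-N1 and B4-H4: H1 passes from N1 to N7, and H4 passes from B4 to C3. Take the amine borane as drawn. B4 and N1 are joined, each carries three hydrogens, boron has a formal minus charge and nitrogen a formal plus charge. H1 is one of the three hydrogens on N1, and H4 is one of the three on B4. The imine has a double bond between C3 and N7. N7 carries a methyl group. C3 carries one hydrogen and a benzene ring, and on that ring a trifluoromethoxy group stands meta to the ring carbon bearing C3. In the step, C3-N7 drops to a single bond. The organic product is a secondary amine: N7 bears the methyl group, C3 and the former H1, while C3 bears the ring, its original hydrogen and the former H4. In the other product, B4 carries two hydrogens, N1 carries two hydrogens, and neither atom has a formal charge.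

One level serves throughout, B3LYP-D3(BJ)/def2-SVP, and the energies are electronic; a barrier is counted from the separated molecules; every structure stays as optimised in the gas phase; a solvent model changes the energy alone.

In the gas phase this step's barrier is 5.9 kcal/mol; in a conductor-like polarizable continuum model of acetonitrile it is 15.8 kcal/mol: a change of +9.9 kcal/mol.

Taking the 117 counted steps of the class together, eight of ten shifts lie from +6.9 kcal/mol to +11.1 kcal/mol, around a median of +9.4 kcal/mol; this step is one of the counted; it lies within that span.

If a further step of this class is in question, add 9.4 kcal/mol to the value in the gas phase, and the result estimates that step's barrier in the conductor-like model of acetonitrile; that estimate has a margin of 2.5 kcal/mol, the farthest that the span runs from its median; no error of a continuum model is in that margin, only the spread of the shift.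

With this step's own numbers the rule reads 5.9 kcal/mol plus 9.4 kcal/mol, or 15.3 kcal/mol, and the calculation in the conductor-like model of acetonitrile has 15.8 kcal/mol; the two lie 0.5 kcal/mol apart, inside the margin; the barrier in the gas phase, left as it is, lies 9.9 kcal/mol from the value computed in the conductor-like model of acetonitrile. B3LYP-D3(BJ)/def2-SVP puts this step's gas-phase barrier too low: on the same geometries ωB97M-V/def2-TZVP gives 13.5 kcal/mol.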